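Here is today's case on the board: `n1[c:5]([Cl:8])cccc1C1CCN(CC1)C(CCC(F)(F)F)=O.c1[c:4](ccc(F)c1)[O-:7]>>c1(cc[c:4]([O:7][c:5]2nc(C3CCN(CC3)C(=O)CCC(F)(F)F)ccc2)cc1)F.[Cl-:8]`. The drawing shows an attack of an anion on an aromatic carbon that carries a halogen.

What does the forecaster think on first seeing these structures? The forecaster reasoned that the phenoxide oxygen would attack C5, and that the ring nitrogen next to C5 could accept the negative charge. The forecaster judged the activation moderate because it saw no nitro or cyano group. The forecaster also expected no help through the ring from the remote amide and trifluoromethyl groups.

Two bonds are at stake: C5-O7, which forms, and C5-Cl8, which breaks. What should they look like at the transition state? The forecaster pictured the oxygen fairly close to C5 but not fully bound. The forecaster expected the C5-Cl8 bond to be stretched, with chloride leaving.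

And the barrier? The forecaster thought phenoxide a delocalised and fairly weak nucleophile. The forecaster reasoned that its charge would have to be carried partly onto a weakly activated ring. You should also count, the forecaster argued, the contacts with polarised hydrogens that would have to be given up. The attack would disturb the ring as well. The forecaster turned these costs into one estimate for the barrier.

Now you can put the numbers beside all this. The geometries and energies were computed with OrbMol v2, which is a neural network potential. The zero is the complex of the two partners, in gas-phase electronic energy, if nothing else is said.

How high is the climb? The computation gives a barrier of 14.3 kcal/mol. The blind guess of 23.0 kcal/mol for the barrier turned out 8.7 kcal/mol too high. Between the two sides of the step stands a -30.1 kcal/mol reaction energy, from the first minimum to the last, with the products still together as one complex. The path began from a single initial conformer.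

What about the new bond? The optimised structures have C5-O7 of length 1.36 Å in the path's last minimum and a C5-O7 distance of 1.79 Å at the transition state. The guess of 1.85 Å for C5-O7 ended up 0.06 Å too long.

GFN2-xTB provided charges and Wiberg bond orders. The saddle point has a bond order of 0.46 for C5-O7 in the transition structure, and beside it stands a bond order of 1.21 for C4-O7.

And the bond to chlorine? The same saddle point carries a bond order of 0.85 for C5-Cl8. The geometries give C5-Cl8 at 1.75 Å at the start of the path and a C5-Cl8 distance of 1.82 Å at the saddle point. The guess of 2.10 Å for C5-Cl8 proved 0.28 Å too long. The potential was built to copy ωB97M-V with def2-TZVPD. To agree with DFT on like steps, the energy of the saddle point was lowered by three tenths of a kcal/mol.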